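What does this bicyclic adduct do when it gives off carbon dioxide, and what barrier should I reckon with for a step of its kind?

Let us begin with the drawing: `O=[C:6]1[C@@H:2]2C[C@H](c3cccc(Cl)c3)[C@@H:7]([CH:4]=[CH:3]2)[O:9]1>>O=[C:6]=[O:9].Clc1cccc([C@H]2C[CH:2]=[CH:3][CH:4]=[CH:7]2)c1`. As drawn, from left to right, this step is a retro-Diels-Alder loss of carbon dioxide from the bicyclic adduct of a 2-pyrone and an alkene.

Look at the reacting atoms in the left-hand structure. C2 and C7 are the two bridgehead carbons, and each carries one hydrogen. Three bridges of two atoms join them. One bridge is the ester unit: C6 bears the carbonyl oxygen, is bonded to C2, and reaches C7 through the ring oxygen O9. The second bridge is the alkene, with C3 double-bonded to C4, C3 attached to C2 and C4 attached to C7. The third bridge is saturated: a methylene group stands on C2, and on C7 stands a ring carbon that bears a hydrogen and the chlorophenyl group, whose chlorine is meta to that ring bond. The aryl group is thus a neighbour of a reacting atom and sits on no reacting atom itself.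

Now the changes. C2-C6 breaks and C7-O9 breaks, which releases C6 and O9 from the ring system. O9-C6 rises to a double bond, and with the carbonyl oxygen already on C6 this makes carbon dioxide. In the other fragment, C2-C3 rises to a double bond, C4-C7 rises to a double bond, and C3-C4 drops to a single bond. What is new there is a diene running through C2, C3, C4 and C7 in a six-membered ring.

The two barriers are taken from the reactant at its lowest located minimum; one level serves throughout, B3LYP-D3(BJ)/def2-SVP, for geometries and harmonic frequencies too; free energies are for an ideal gas at 1 atm, 298.15 K; in this class one molecule passes through the saddle point. Three terms lead from the electronic barrier to the free energy of activation: zero-point energy, thermal enthalpy, and minus the temperature times the entropy, each as a change. This step's barrier goes from 32.9 kcal/mol in electronic energy to 29.7 kcal/mol in free energy: by -3.2 kcal/mol. Taken alone the entropy term amounts to -0.9 kcal/mol; with one molecule, translation is kept and rotation nearly so, and what changes is vibration. The class is counted over 244 steps: their median correction is -3.0 kcal/mol, and four in five of them fall between -3.5 kcal/mol and -2.6 kcal/mol; the step told here lies inside that range. To estimate a further step of this class, take 3.0 kcal/mol off its electronic barrier and expect to be within 0.5 kcal/mol, as for at least four in five counted steps. The rule's answer for this step is 29.9 kcal/mol, the calculated barrier 29.7 kcal/mol; they part by 0.2 kcal/mol: inside the margin. This step's electronic barrier is better taken from ωB97M-V/def2-TZVP, which on the same geometries gives 40.5 kcal/mol.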